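How far have the two new bonds come at the saddle point of `CC(=O)[CH:6]=[N+:5]=[N-:3].C/[CH:1]=[N:7]/C>>CC(=O)[C@H:6]1[N:5]=[N:3][N:7](C)[C@H:1]1C`, and how high is the barrier on the way there?

As drawn, from left to right, this step is a 1,3-dipolar cycloaddition of a diazo compound to an imine. Partner A is `CC(=O)[CH:6]=[N+:5]=[N-:3]`, which bears N3, N5 and C6, and partner B is `C/[CH:1]=[N:7]/C`, which bears C1 and N7.

Reading the drawing, two bonds form: C6-C1 joins the two carbons, and N3-N7 joins the terminal nitrogen of partner A to the nitrogen of partner B. The chain C6, N5, N3 and the pair C1, N7 close a five-membered ring. C6-N5 drops to a single bond, and so does C1-N7. In partner A, N5 carries a formal positive charge and N3 a formal negative charge; in the product both are neutral and joined by a double bond. C6 bears an acetyl group and a hydrogen, C1 bears a methyl group and a hydrogen, and N7 bears a methyl group. This leaves four questions. Do the new bonds form in one stage? How far has each come at the saddle point? Which partner gives electrons? What does it cost to bend each partner into shape?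

The optimised saddle point has a single imaginary frequency of 476i cm-1. Its two new contacts come out at 2.07 Å for C6-C1 and 2.08 Å for N3-N7 at the transition state. The finished ring has C6-C1 measuring 1.54 Å at the product end of the path and N3-N7 measuring 1.35 Å.

Bond orders are Wiberg bond orders in the IAO basis and charges are IAO charges, at B3LYP-D3(BJ)/def2-SVP. The bond order of C6-C1 at the transition state, 0.46, is larger than that of N3-N7, 0.39. The other bonds of the ring show a C6-N5 bond order of 1.12 at the transition state, a C1-N7 bond order of 1.46 and an N5-N3 bond order of 2.30.

How far along the way are the new bonds? C6-C1 has covered 47% of the way to its product bond order, and N3-N7 has covered 33% of the way to its product bond order. The two forming bonds have made 40% of their change in bond order on average, and the saddle point is early. The path has a single stage.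

Which partner gives electrons? Partner A has given up 0.04 e of charge at the transition state, and partner B has taken up 0.04 e of charge at the transition state. And which pair of frontier orbitals lies closer? The gap from the HOMO of partner B to the LUMO of partner A at B3LYP-D3(BJ)/def2-SVP, 4.6 eV, is smaller than the gap from the HOMO of partner A to the LUMO of partner B at B3LYP-D3(BJ)/def2-SVP, 7.0 eV.

Now the energy. Unless something else is named, an energy here is an electronic energy at ωB97M-V/def2-TZVP on geometries from B3LYP-D3(BJ)/def2-SVP in the gas phase, and a barrier is counted from the separated molecules. The climb to the saddle point comes out as a 24.6 kcal/mol barrier in electronic energy above the separated molecules at ωB97M-V/def2-TZVP//B3LYP-D3(BJ)/def2-SVP in the gas phase.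

What does bending each partner into shape cost? The electronic distortion energy of partner A at B3LYP-D3(BJ)/def2-SVP in the gas phase, 30.8 kcal/mol, is larger than that of partner B, 12.5 kcal/mol. On that same footing, the 30.8 kcal/mol of electronic energy to distort partner A, the 12.5 kcal/mol of electronic energy to distort partner B and the electronic interaction energy of -21.5 kcal/mol between them add up to the barrier of 21.8 kcal/mol in electronic energy above the separated molecules at B3LYP-D3(BJ)/def2-SVP in the gas phase.

Where does the step end? The calculation places the end of the step at a reaction energy of -20.7 kcal/mol in electronic energy between the separate, relaxed molecules of the two sides at ωB97M-V/def2-TZVP//B3LYP-D3(BJ)/def2-SVP in the gas phase.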